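`CCOC(=O)[C:1]([S:2][CH2:8][CH:5]=[CH2:4])=[CH2:3]`

C3-C4 has to form and S2-C8 has to break in `CCOC(=O)[C:1]([S:2][CH2:8][CH:5]=[CH2:4])=[CH2:3]>>CCOC(=O)[C:1](=[S:2])[CH2:3][CH2:4][CH:5]=[CH2:8]`. As drawn, from left to right, this step is a Claisen-type [3,3]-sigmatropic rearrangement of an allyl vinyl or allyl aryl ether, sulfide or amine. Read the drawing atom by atom and take nothing on trust. In the reactant, S2 is bonded to C1 and to C8. C1 carries the ester group and stands doubly bonded to C3, a methylene end. C8 is a methylene group joined to C5, and C5 stands doubly bonded to C4, the other methylene end. So C1, S2, C8 and C5 link C3 to C4 in a chain of six atoms, with C3 at one end and C4 at the other. In the product, C3 is bonded to C4, S2 is bonded to C1 alone, and the ester group stays on C1. The drawn double bonds shift as well: C1-S2 rises to a double bond, C8-C5 rises to a double bond, C3-C1 drops to a single bond and C5-C4 drops to a single bond.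

A sceptic wants the terms fixed before any number comes in. Here, unless something else is named, an energy here is an electronic energy at B3LYP-D3(BJ)/def2-SVP in the gas phase, and a barrier is counted from the minimum at the reactant end of the path. Likewise, by bond order is meant the Wiberg bond order in the IAO basis. How far apart do C3 and C4 stand at a point near the start, and how long is S2-C8 there? At 2% of the stretch of the path in which the bonds change the electronic energy at B3LYP-D3(BJ)/def2-SVP in the gas phase is 9.3 kcal/mol above the minimum at the reactant end of the path, with C3-C4 at 2.85 Å (bond order 0.03), S2-C8 at 1.92 Å (0.90).

Now the atoms at the top of the climb. Where along the stretch does the transition state lie? The transition state comes at 52% of the stretch of the path in which the bonds change. And by the other measure, how far have the bond changes come there? Judged by how far the bond changes have come at the transition state, 50% on average (under 40% early, over 60% late), the transition state is central; the per cent of the stretch says where it lies on the way, which is another measure. The path runs in one stage. How high is the transition state, and what does a second level of theory say? The calculation finds a barrier in electronic energy above the minimum at the reactant end of the path at B3LYP-D3(BJ)/def2-SVP in the gas phase that comes to 24.0 kcal/mol. Beside it stands a barrier in electronic energy above the minimum at the reactant end of the path at ωB97M-V/def2-TZVP//B3LYP-D3(BJ)/def2-SVP in the gas phase that comes to 31.0 kcal/mol.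

The reacting atoms at the transition state form a ring of six atoms, and its shape is a boat: they lie roughly as in the boat form of cyclohexane, not as in its chair form.

Past that saddle point the same atoms deserve a second look. What is left of S2-C8, and how close have C3 and C4 come? At 75% of the stretch of the path in which the bonds change the electronic energy at B3LYP-D3(BJ)/def2-SVP in the gas phase is 15.4 kcal/mol above the minimum at the reactant end of the path, with C3-C4 at 1.76 Å (bond order 0.81), S2-C8 at 2.59 Å (0.15). The point at 75% of that stretch is not the path's end: its energy stands 16.8 kcal/mol above the minimum at the product end of the path. The calculation gives a -1.4 kcal/mol reaction energy in electronic energy between the minima at the two ends of the path at B3LYP-D3(BJ)/def2-SVP in the gas phase.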